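`COC(=O)[C:1]1=[CH:6][C@@H:3]2C[C@@H]([N+](=O)[O-])[C@H:9]1[O:7][C:5]2=O`

Two bonds have to break in this step, C3-C5 and C9-O7, and no new bond joins atoms that stand apart in the reactant. The reaction as drawn is `COC(=O)[C:1]1=[CH:6][C@@H:3]2C[C@@H]([N+](=O)[O-])[C@H:9]1[O:7][C:5]2=O>>COC(=O)[C:1]1=[CH:9][C@H]([N+](=O)[O-])C[CH:3]=[CH:6]1.O=[C:5]=[O:7]`. The step drawn here, read from left to right, is a retro-Diels-Alder loss of carbon dioxide from the bicyclic adduct of a 2-pyrone and an alkene.

The reactant is bicyclic: a six-membered carbon ring spanned by a bridge of two atoms. Going round the carbon ring from C1, one meets C6, C3, a methylene group, the carbon that bears the nitro group, and C9, which closes back onto C1. C1 carries the methyl ester and is double-bonded to C6. The bridge runs from C3 to the carbonyl carbon C5, on to O7, and from O7 to C9.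

With C3-C5 and C9-O7 gone, C5 and O7 leave as carbon dioxide, and O7-C5 rises to a double bond. In the ring, C3-C6 rises to a double bond, C1-C9 rises to a double bond, and C6-C1 drops to a single bond. The methyl ester stays on C1, and the nitro group stays on the carbon next to C9. What remains is a six-membered carbon ring with two double bonds.

To follow the path, two conventions are needed. Throughout, energies are given in electronic energy at B3LYP-D3(BJ)/def2-SVP in the gas phase, unless something else is named, and a barrier is counted from the minimum at the reactant end of the path. In the same way, by bond order is meant the Wiberg bond order in the IAO basis, by charge the IAO charge. Look at C3-C5 and C9-O7: at 5% of the stretch of the path in which the bonds change the electronic energy at B3LYP-D3(BJ)/def2-SVP in the gas phase is 9.9 kcal/mol above the minimum at the reactant end of the path, with C3-C5 at 1.55 Å (bond order 0.90), C9-O7 at 1.62 Å (0.81).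

How high is the barrier on the way to the two products? The calculation finds a barrier in electronic energy above the minimum at the reactant end of the path at B3LYP-D3(BJ)/def2-SVP in the gas phase that comes to 31.8 kcal/mol. Beside it stands a barrier in electronic energy above the minimum at the reactant end of the path at ωB97M-V/def2-TZVP//B3LYP-D3(BJ)/def2-SVP in the gas phase that comes to 38.8 kcal/mol.

Where does the transition state lie? The transition state comes at 51% of the stretch of the path in which the bonds change.

How far have the two breaking bonds come at that point? The two breaking bonds have made 54% of their change in bond order at the transition state, on average: by that measure (under 40% early, over 60% late) it is central; where it lies on the way, in per cent of the stretch, is another measure.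

Which of the two stands further along there? C9-O7 is further along than C3-C5 at the transition state.

Do C3-C5 and C9-O7 change together or one after the other? Along the path C9-O7 changes before C3-C5. C9-O7 is half changed at 40% of the stretch of the path in which the bonds change, and C3-C5 is half changed at 56% of that stretch. The path runs in one stage.

Back to C3-C5 and C9-O7 once more: at 97% of the stretch of the path in which the bonds change the electronic energy at B3LYP-D3(BJ)/def2-SVP in the gas phase is 10.3 kcal/mol above the minimum at the reactant end of the path, with C3-C5 at 2.38 Å (bond order 0.08), C9-O7 at 2.40 Å (0.03). At 97% of that stretch the path is not yet at its end: the energy there lies 21.1 kcal/mol above the minimum at the product end of the path. The step comes with a reaction energy in electronic energy between the minima at the two ends of the path at B3LYP-D3(BJ)/def2-SVP in the gas phase that comes to -10.8 kcal/mol.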